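`COC(=O)[C:10]1=[C:4](OC(C)=O)[O:5][C:9](=[O:3])[C:6]1=[O:2]`

Let us begin at C4, the one position we vary. Five groups go there: acetoxy, bromo, methoxycarbonyloxy, fluoro and chloro. The rest of the molecule stays as drawn, including the ester group on C10. We put the acetoxy member on the board with its labels, `COC(=O)[C:10]1=[C:4](OC(C)=O)[O:5][C:9](=[O:3])[C:6]1=[O:2]`, and beneath it the bromo member, `COC(=O)C1=C(Br)OC(=O)C1=O`, the methoxycarbonyloxy member, `COC(=O)OC1=C(C(=O)OC)C(=O)C(=O)O1`, the fluoro member, `COC(=O)C1=C(F)OC(=O)C1=O`, and the chloro member, `COC(=O)C1=C(Cl)OC(=O)C1=O`.

Now we walk around the ring. It has five atoms: C10, C4, O5, C9 and C6. C10 and C4 share the double bond, O5 bridges C4 and C9, C9 carries O3 as a carbonyl, and C6 carries O2 as a second carbonyl and closes back to C10. The reaction, written out for the acetoxy member, is `COC(=O)[C:10]1=[C:4](OC(C)=O)[O:5][C:9](=[O:3])[C:6]1=[O:2]>>COC(=O)[C:10]([C:4](OC(C)=O)=[O:5])=[C:6]=[O:2].[C-:9]#[O+:3]`. What has to happen, then, in every member? C9 leaves with O3 as carbon monoxide. O5-C9 and C9-C6 break, and the ring opens. No new bond joins two atoms that were apart. The change in the remaining atoms is a shift of bonds along the chain that stays behind. O5-C4 rises to a double bond, C10-C4 drops to a single bond, and C6-C10 rises to a double bond, while in the departing carbon monoxide C9-O3 rises to a triple bond. C10, C6 and O2 end as a ketene, and C4 ends as a carbonyl carbon that still carries the group we vary.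

Where does that group sit relative to all this? It stands directly on C4, which is itself a reacting atom. The atom of the group that touches C4 is two bonds from O5 and three from C9.

As drawn, the five fall into two sets. In the fluoro, chloro and bromo members a single halogen atom is bonded to C4, and the group ends there. In the acetoxy and methoxycarbonyloxy members an oxygen is bonded to C4, and that oxygen carries a carbonyl carbon of its own. The acetoxy member has a methyl group on that carbonyl, and the methoxycarbonyloxy member has a methoxy group.

So three things are open. How high is the climb for each member? What does the transition state look like from one member to the next? And which other quantity changes along with the climb?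

We need one convention for the board: the level is ωB97M-V/def2-TZVP//B3LYP-D3(BJ)/def2-SVP in the gas phase and the energies are given in electronic energy, unless something else is named; a barrier is counted from the reactant at its lowest located minimum. We take the acetoxy member and set the bromo member beside it: the barrier in electronic energy above the reactant at its lowest located minimum at ωB97M-V/def2-TZVP//B3LYP-D3(BJ)/def2-SVP in the gas phase for the acetoxy member, 20.6 kcal/mol, and that for the bromo member, 21.3 kcal/mol, are about the same. For the other group with oxygen on C4, the calculation has a 22.1 kcal/mol barrier in electronic energy above the reactant at its lowest located minimum at ωB97M-V/def2-TZVP//B3LYP-D3(BJ)/def2-SVP in the gas phase for the methoxycarbonyloxy member. Now the two remaining halogen members go side by side: the barrier in electronic energy above the reactant at its lowest located minimum at ωB97M-V/def2-TZVP//B3LYP-D3(BJ)/def2-SVP in the gas phase for the chloro member, 21.1 kcal/mol, is higher than that for the fluoro member, 15.3 kcal/mol. The board now carries a range of 6.8 kcal/mol between the lowest and the highest value of the barrier in electronic energy above the reactant at its lowest located minimum at ωB97M-V/def2-TZVP//B3LYP-D3(BJ)/def2-SVP in the gas phase in the series. Beside it we note a range of 6.6 kcal/mol between the lowest and the highest value of the barrier in electronic energy above the reactant at its lowest located minimum at B3LYP-D3(BJ)/def2-SVP in the gas phase in the series.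

Next we look at the transition states, and for that we fix our terms: by bond order is meant the Wiberg bond order in the IAO basis, by charge the IAO charge, at B3LYP-D3(BJ)/def2-SVP. Where on the path do they stand? In the calculation, the transition state is late in all five members. How much of the change in the two breaking bonds is done by then? For two members from the two sets, the two breaking bonds have made 66% of their change in bond order on average at the transition state of the acetoxy member, and the two breaking bonds have made 64% of their change in bond order on average at the transition state of the fluoro member.

Which of the two breaking bonds has gone further? For the two with oxygen on C4, at the transition state of the acetoxy member, C9-C6 is less advanced than O5-C9, and at the transition state of the methoxycarbonyloxy member, O5-C9 is further along than C9-C6. With a halogen on C4, at the transition state of the fluoro member, O5-C9 is further along than C9-C6; at the transition state of the bromo member, O5-C9 is further along than C9-C6; O5-C9 is further along than C9-C6 at the transition state of the chloro member.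

How evenly do the bonds change, member by member? We write down a synchronicity of 0.83 at the transition state of the acetoxy member, a synchronicity of 0.80 at the transition state of the bromo member and a synchronicity of 0.81 at the transition state of the methoxycarbonyloxy member. Next to these stand a synchronicity of 0.78 at the transition state of the fluoro member and a synchronicity of 0.81 at the transition state of the chloro member.

How long is C9-C6 at the saddle point in each member? The optimised structures have a C9-C6 distance of 2.03 Å at the transition state of the acetoxy member, a C9-C6 distance of 2.00 Å at the transition state of the bromo member and a C9-C6 distance of 2.01 Å at the transition state of the methoxycarbonyloxy member. Next to them stand a C9-C6 distance of 1.97 Å at the transition state of the fluoro member and a C9-C6 distance of 2.00 Å at the transition state of the chloro member.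

What about the charge on O5, the atom that gives up its bond to C9? For the two with oxygen on C4 we have a charge of -0.39 e on O5 at the transition state of the acetoxy member and a charge of -0.39 e on O5 at the transition state of the methoxycarbonyloxy member. The three with a halogen on C4 carry a charge of -0.40 e on O5 at the transition state of the fluoro member, a charge of -0.37 e on O5 at the transition state of the chloro member and a charge of -0.36 e on O5 at the transition state of the bromo member.

One column remains. Each member ends as two separate molecules, and their energy against the reactant goes on the board now. In rising order of the reaction energy in electronic energy between the separate, relaxed molecules of the two sides at ωB97M-V/def2-TZVP//B3LYP-D3(BJ)/def2-SVP in the gas phase: the fluoro member, -2.3 kcal/mol; the bromo member, 1.1 kcal/mol, and the chloro member, 1.7 kcal/mol, about the same; the acetoxy member, 3.9 kcal/mol; the methoxycarbonyloxy member, 5.6 kcal/mol. Does the reaction energy go along with the barrier here?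

Among the five members, in every pair that differs in both, the lower barrier in electronic energy above the reactant at its lowest located minimum at ωB97M-V/def2-TZVP//B3LYP-D3(BJ)/def2-SVP in the gas phase goes with the lower reaction energy between the separate, relaxed molecules of the two sides.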